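Question: in the step `C[C:1]1=[C:7](Oc2ccccc2)[C:3](=[O:8])[C:5](=[O:2])[O:4]1>>C[C:1]([C:7](Oc1ccccc1)=[C:3]=[O:8])=[O:4].[C-:5]#[O+:2]`, which bonds are new on the product side, which are gone, and what sits at the atoms that change?

C1 carries a methyl group and C7 a phenoxy group, joined through its ether oxygen, while C3 and C5 carry the carbonyl oxygens O8 and O2, and O4 links C5 to C1.

As drawn, from left to right, this step is a loss of carbon monoxide from a furan-2,3-dione to an alpha-oxoketene.

The reactant `C[C:1]1=[C:7](Oc2ccccc2)[C:3](=[O:8])[C:5](=[O:2])[O:4]1` is a five-membered ring of four carbons and one oxygen. It is a cyclic ester: C5 is the ester carbon, and the ketone carbon C3 stands between C5 and C7.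

The product side holds two separate molecules and no ring other than that of the phenoxy group. The open-chain molecule `C[C:1](=[O:4])[C:7](=[C:3]=[O:8])Oc1ccccc1` has an acetyl group at C1, and C3 is the central carbon of its ketene unit, with C7 at the other end of that unit. The second molecule, `[C-:5]#[O+:2]`, is carbon monoxide, made up of C5 and O2, with a formal negative charge on C5 and a formal positive charge on O2.

Two bonds break, O4-C5 and C5-C3, and both of them end at C5. No pair of atoms that stands unbonded in the reactant is bonded on the product side. The new bonding lies in bonds between atoms already joined. O4-C1 rises to a double bond, and C3-C7 rises to a double bond. C7-C1 drops to a single bond. C5-O2, drawn double in the ring, rises to a triple bond.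

Both levels are run on one set of geometries, from B3LYP-D3(BJ)/def2-SVP; by reaction energy is meant the difference between the separate, relaxed molecules of the two sides; the comparison is of electronic energies in the gas phase. At B3LYP-D3(BJ)/def2-SVP this step's reaction energy is 26.7 kcal/mol; at B3LYP-D3(BJ)/def2-TZVP it is 20.2 kcal/mol, a shift of -6.5 kcal/mol. In this class, with 350 steps counted, the median shift is -6.6 kcal/mol and eight of ten fall between -7.7 kcal/mol and -6.1 kcal/mol; among those counted, this step lies inside that span. Given a further step of the class, take 6.6 kcal/mol off the value at B3LYP-D3(BJ)/def2-SVP, and the result estimates that step's reaction energy at B3LYP-D3(BJ)/def2-TZVP, usually to within 1.1 kcal/mol, as far as that span reaches from the median; such a margin covers the move from one level to the other and says nothing of the error left at the second. Worked on this step, 26.7 kcal/mol less 6.6 kcal/mol makes 20.1 kcal/mol; at B3LYP-D3(BJ)/def2-TZVP the calculation gives 20.2 kcal/mol; the two values lie 0.1 kcal/mol apart, inside the margin.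

How often such an estimate holds was counted on some computed cases of the class; for further cases it may hold less often.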